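Student: In this rearrangement, which bonds have to move, and how do I follow them from one end of the path to the other?

Tutor: Begin with a plain list of bonds, read straight from the two structures. The starting oxime is `C/[C:7](C[N:8](C)[C:5](N)=O)=[N:4]/O` and the product is `C[C@@:7]1([N:4](O)[C:5](N)=O)C[N:8]1C`. N8-C7 forms, and with the methylene carbon that already links these two atoms it closes the three-membered ring of the drawn product. C5-N4 forms as well, and it places the carbamoyl group on the nitrogen that carries the hydroxyl group. N8-C5 breaks, so the amine nitrogen gives up that same carbamoyl group. C7-N4 drops to a single bond. The whole reaction reads `C/[C:7](C[N:8](C)[C:5](N)=O)=[N:4]/O>>C[C@@:7]1([N:4](O)[C:5](N)=O)C[N:8]1C`. The reacting atoms N8, C7, N4 and C5 form a ring of four atoms at the transition state.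

That list leaves several things open. Where do these atoms stand at the start of the stretch in which the bonds change, and what is the energy there? How high is the top of the path, and where does it lie? Does N8 let go of C5 while it binds C7, or do the two events come one after the other?

Two conventions are needed before any number appears. On the bonds, bond orders are Wiberg bond orders in the IAO basis. On the energies, what follows is electronic energy at B3LYP-D3(BJ)/def2-SVP in the gas phase wherever nothing else is named, with each barrier counted from the minimum at the reactant end of the path.

Now go to the reactant end and look at the three distances around N8, C7, C5 and N4. 1% into the stretch of the path in which the bonds change, the electronic energy at B3LYP-D3(BJ)/def2-SVP in the gas phase stands at 35.7 kcal/mol above the minimum at the reactant end of the path; N8-C7 is 2.11 Å long (bond order 0.09), C5-N4 is 2.70 Å long (0.00), N8-C5 is 1.42 Å long (1.02).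

The next thing to ask about is the summit. As for its place, the transition state lies at 41% of the stretch of the path in which the bonds change. Its height comes out as a 78.1 kcal/mol barrier in electronic energy above the minimum at the reactant end of the path at B3LYP-D3(BJ)/def2-SVP in the gas phase. A single-point energy on the same geometry yields a 75.9 kcal/mol barrier in electronic energy above the minimum at the reactant end of the path at ωB97M-V/def2-TZVP//B3LYP-D3(BJ)/def2-SVP in the gas phase.

Beyond the summit, keep your eye on the carbamoyl carbon C5, which sits between its old partner N8 and its new partner N4, and on the ring bond at C7. 75% into the stretch of the path in which the bonds change, the electronic energy at B3LYP-D3(BJ)/def2-SVP in the gas phase stands at 61.4 kcal/mol above the minimum at the reactant end of the path; N8-C7 is 1.45 Å long (bond order 0.92), C5-N4 is 1.62 Å long (0.78), N8-C5 is 1.93 Å long (0.27).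

Compare the three bond orders there with those at the reactant end yourself; that is the best way to get a feel for how the carbamoyl group travels.

Your last question was about sequence at N8, the atom that takes part in both a new bond and a lost one. The computed bond orders settle it: along the path N8-C5 lags behind N8-C7.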